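In `[H]/N=[CH:4]\[C@@H:1](C)[C:9](N)=[O:6]>>[H]/N=[CH:4]\[O:6]/[C:9](N)=[CH:1]\C` the bond C4-O6 forms. The bond C1-C4 breaks in the same step. Steps of two public data sets, computed anew, with the same pattern of forming, breaking and order-changing bonds between the same elements make up its class. The reactant is a single open-chain molecule with a backbone of three carbons: C4, C1 and C9. C4 is the carbon of an imine. It carries one hydrogen, a double bond to a nitrogen that bears one hydrogen of its own, and a single bond to C1. C1 is the middle carbon of the backbone. It bears one hydrogen and a methyl group, is joined to both C4 and C9, and is drawn as a stereocentre. C9 is the carbonyl carbon of a primary amide: it bears an amino group and a double bond to O6. C4 and O6 are unbonded in the reactant, and they sit at the two ends of the line of four atoms that runs through C1 and C9. The imine carbon C4 leaves carbon C1 and settles on oxygen O6, within the one molecule. Two further bonds change in the same step: C1-C9 rises to a double bond, and C9-O6 drops to a single bond. At the saddle point the reacting atoms C1, C4, O6 and C9 form a ring of four atoms. New in the product are the C4-O6 bond and the C1-C9 double bond: O6 now links C4 to C9, C9 bears the amino group as well, and C1 bears its hydrogen and methyl group and is a stereocentre no longer. Counted from the minimum at the reactant end of the path: electronic energies, gas phase, geometries from B3LYP-D3(BJ)/def2-SVP throughout. Between B3LYP/def2-SVP and B3LYP-D3(BJ)/def2-SVP this step's barrier moves by +0.1 kcal/mol: from 64.2 kcal/mol to 64.3 kcal/mol. The 241 steps of its class computed alike show +0.3 kcal/mol in the median for that change, eight of ten between -0.4 kcal/mol and +0.7 kcal/mol: this step lies inside that span. Between B3LYP/def2-SVP and B3LYP-D3(BJ)/def2-SVP the class's median move is small, +0.3 kcal/mol: on a next step of this class computed alike it is the allowance that counts: 0.7 kcal/mol around the barrier at B3LYP/def2-SVP with the median added, as in eight of ten or more of these steps. For this step too the sum came within the allowance: 64.5 kcal/mol, 0.2 kcal/mol from its barrier at B3LYP-D3(BJ)/def2-SVP; with nothing added the two barriers lie 0.1 kcal/mol apart; this step is one of the 241 steps counted.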